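The forecaster in this case could see the drawn structures, the bonds marked to change, the level and the medium. Nothing of the energy surface was in its view: no barrier, no length at the saddle point and no bond order. The reaction as drawn is `[CH:5]#[N+:2][CH2-:4].CC[C:9]1=[CH:8]CCCC1>>CC[C@:9]12CCCC[C@H:8]1[CH:5]=[N:2][CH2:4]2`. As drawn, from left to right, this step is a 1,3-dipolar cycloaddition of a nitrile ylide to an alkene. Partner A is `[CH:5]#[N+:2][CH2-:4]`, which bears N2, C4 and C5, and partner B is `CC[C:9]1=[CH:8]CCCC1`, which bears C8 and C9.

Partner A is a three-atom chain: C5 carries one hydrogen and is joined to N2 by a triple bond, N2 bears a formal positive charge, and C4 is a methylene end with a formal negative charge. In partner B, C8 and C9 share the ring double bond; C8 bears one hydrogen, and C9 bears the ethyl group. Two bonds form, C5-C8 and C4-C9, and C8-C9 drops to a single bond. In the product N2 is doubly bonded to C5 and singly bonded to C4, and both formal charges are gone. The six-membered ring of the alkene remains in the product, where a new five-membered ring is fused to it.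

The forecaster reasoned that partner A would be a reactive dipole that must bend its backbone as it adds. The forecaster reasoned that the filled orbital of the alkene would interact with an empty orbital of partner A that has its larger lobe on C5. The forecaster expected a clear difference between the two forming bonds: C5-C8 would be the shorter of the two; C4-C9 would stay longer because of the ethyl group and the ring methylene on C9. The forecaster thought that these substituents would push the barrier up, while the reactivity of the dipole would hold it down. The forecaster reasoned that a strongly exothermic step should reach its transition state early, with both forming bonds still long.

Now the calculation. The setting, unless another is named: electronic energy, M06-2X/def2-TZVP//B3LYP-D3(BJ)/def2-SVP, the gas phase, with a barrier measured from the separated molecules. Which partner pays how much on the way to the saddle point? The 14.5 kcal/mol of electronic energy to distort partner A, the 8.1 kcal/mol of electronic energy to distort partner B and the electronic interaction energy of -12.5 kcal/mol between them add up to the barrier of 10.1 kcal/mol in electronic energy above the separated molecules at B3LYP-D3(BJ)/def2-SVP in the gas phase. The electronic distortion energy of partner B at B3LYP-D3(BJ)/def2-SVP in the gas phase, 8.1 kcal/mol, is smaller than that of partner A, 14.5 kcal/mol.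

Next comes the height of the barrier across the levels applied to those structures. One set of structures, the saddle point and the minima on both sides as optimised at B3LYP-D3(BJ)/def2-SVP, gives a barrier in electronic energy above the separated molecules in the gas phase of 10.1 kcal/mol at B3LYP-D3(BJ)/def2-SVP, 8.6 kcal/mol at B3LYP-D3(BJ)/6-31G(d), 9.4 kcal/mol at PBE0-D3(BJ)/def2-SVP, 12.7 kcal/mol at ωB97X-D/def2-SVP and 13.8 kcal/mol at M06-2X/def2-TZVP. The blind forecast of 12.0 kcal/mol for the barrier in electronic energy above the separated molecules at M06-2X/def2-TZVP//B3LYP-D3(BJ)/def2-SVP in the gas phase turned out 1.8 kcal/mol too low, which counts as a hit. For the step from end to end, the calculation gives a -69.2 kcal/mol reaction energy in electronic energy between the separate, relaxed molecules of the two sides at M06-2X/def2-TZVP//B3LYP-D3(BJ)/def2-SVP in the gas phase.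

The geometry of the saddle point is the next question. The optimised structure has C5-C8 at 2.41 Å at the transition state. The forecast of 2.20 Å for C5-C8 turned out 0.21 Å too short. The other forming bond appears in that structure as C4-C9 at 2.38 Å. The forecast of 2.55 Å for C4-C9 turned out 0.17 Å too long. C5-C8 at the transition state, 2.41 Å, and C4-C9, 2.38 Å, are about the same. For reference, the product end of the path has C5-C8 at 1.52 Å at the product end of the path and C4-C9 at 1.55 Å.

By bond order is meant the Wiberg bond order in the IAO basis, by charge the IAO charge, at B3LYP-D3(BJ)/def2-SVP. On that measure the saddle point has C5-C8 with a bond order of 0.27 at the transition state and C4-C9 with a bond order of 0.27. In the same structure stand C8-C9 with a bond order of 1.59 and N2-C4 with a bond order of 1.42. The structure has a synchronicity of 0.99 at the transition state. The path has a single stage. C4-C9 and C5-C8 are about equally far along at the transition state. C5-C8 has made 27% of its change in bond order at the transition state, and C4-C9 has made 28% of its change in bond order. The blind forecast that the transition state would be early holds: the saddle point is early.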